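`C=C/[CH:8]=[N+:3](/C)[O-:2].C1[CH:9]=[CH:4]1>>C=C[C@H:8]1[N:3](C)[O:2][C@H:4]2C[C@@H:9]12`

`C/[N+:3]([O-:2])=[CH:8]/C1CC1.C1[CH:9]=[CH:4]1>>C[N:3]1[O:2][C@H:4]2C[C@H:9]2[C@H:8]1C1CC1`

The pair shown is made of two reactions of a single class: each time, from left to right as drawn, a 1,3-dipolar cycloaddition of a nitrone to an alkene.

The single change between the two reactions is the group on C8: the vinyl member has a vinyl group there, the cyclopropyl member a cyclopropyl group. On the left-hand side of each reaction stand two separate molecules: the nitrone, with a formal positive charge on N3 and a formal negative charge on O2, and the alkene, a three-membered ring with its double bond between C9 and C4. On the right-hand side of each stands one neutral molecule. It has two bonds that the left-hand side lacks, C8-C9 and O2-C4, and they close a ring of five atoms, C8, N3, O2, C4 and C9, which shares its C9-C4 edge with the three-membered ring. C8-N3 drops to a single bond, and so does C9-C4. No bond is lost outright in the drawing. The changed group sits directly on C8, one of the atoms whose bonds change. On the left-hand side it hangs on the double-bonded carbon of the nitrone; on the right-hand side it hangs on a ring carbon bonded to N3 and C9.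

For both members the reaction energy is taken between the separate, relaxed molecules of the two sides, right-hand side less left-hand side; the structures of reactants and products were optimised once, at B3LYP-D3(BJ)/def2-SVP, and both levels use them; two reaction energies within 1.0 kcal/mol of each other are too close to call; otherwise the more negative one is named as the lower; the reaction energies compared are electronic ones, for the gas phase.

The reaction energies at B3LYP-D3(BJ)/def2-SVP are -48.7 kcal/mol (the vinyl member) and -54.1 kcal/mol (the cyclopropyl member): the cyclopropyl member is lower in reaction energy by 5.4 kcal/mol.

At ωB97M-V/def2-TZVP the vinyl member shows a reaction energy of -54.6 kcal/mol, the cyclopropyl member one of -57.6 kcal/mol; the two differ by 3.0 kcal/mol, with the cyclopropyl member the lower.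

The difference, the cyclopropyl member's reaction energy less the vinyl member's, is itself a reaction energy: that of a formal exchange, the cyclopropyl member's reaction run forwards and the vinyl member's run backwards.

As the level changes, the vinyl member's reaction energy shifts by -5.9 kcal/mol, the cyclopropyl member's by -3.5 kcal/mol; the difference between the two changes by 2.4 kcal/mol, from -5.4 kcal/mol to -3.0 kcal/mol.

Within the class (534 counted pairs from 643 reactions), a reaction energy shifts by 3.7 kcal/mol in the median, a difference by 0.8 kcal/mol (sizes only); eight in ten differences change by 1.6 kcal/mol at most; a lower member can be named at B3LYP-D3(BJ)/def2-SVP in 385 pairs: at ωB97M-V/def2-TZVP the same member is lower in 341, the other in 1, and the call is too close in 43; the pairs counted for the class include this pair.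

If a pair is a new one of this class, carry the difference at B3LYP-D3(BJ)/def2-SVP over unchanged; eight times out of ten the difference at ωB97M-V/def2-TZVP lies within 1.6 kcal/mol of that; of the 385 ranked pairs the ranking survives in 341; single reaction energies are shifted at least twice as much, 3.7 kcal/mol against 0.8 kcal/mol in the median; what is measured is the change of level, not the error of either level.

The rule, applied to this pair, misses by 2.4 kcal/mol, outside the 1.6 kcal/mol allowed; at B3LYP-D3(BJ)/def2-SVP as at ωB97M-V/def2-TZVP, the lower reaction energy belongs to the cyclopropyl member.

How often such an estimate holds was counted on some computed cases of the class; for further cases it may hold less often.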